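At the reactant end of the path every bond is still as drawn in the two partners: `O=[C:8]=[CH:6]Cl.FC(F)[CH:3]=[O:2]>>O=[C:8]1[C@@H:6](Cl)[C@@H:3](C(F)F)[O:2]1`. As drawn, from left to right, this step is a [2+2] cycloaddition of a ketene with a carbonyl compound to a beta-lactone. The ketene is `O=[C:8]=[CH:6]Cl`. Its central carbon, C8, carries a double bond to an unlabelled oxygen atom on one side and a double bond to C6 on the other, and it bears no hydrogen atom. C6 carries one chlorine atom and one hydrogen atom, so the halogen stands directly on a reacting carbon. The carbonyl partner is the aldehyde `FC(F)[CH:3]=[O:2]`. Here C3 is doubly bonded to O2 and carries one hydrogen atom and a difluoromethyl group. The carbon of that group bears two fluorine atoms and one hydrogen atom, so both fluorine atoms stand one atom removed from C3. O2 has C3 as its only neighbour.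

Two bonds form between the partners. C6-C3 is a new carbon-carbon bond, and it joins the chlorine-bearing carbon of the ketene to the aldehyde carbon. C8-O2 is a new carbon-oxygen bond, and it joins the central carbon of the ketene to the aldehyde oxygen. No bond breaks as drawn, and neither partner loses an atom. Two further bonds change in order: C6-C8 drops to a single bond, and C3-O2 drops to a single bond. The carbon-oxygen double bond outside the new ring stays as drawn.

The product is `O=[C:8]1[C@@H:6](Cl)[C@@H:3](C(F)F)[O:2]1`, and it has a four-membered ring. Going round that ring, the atoms are O2, C8, C6 and C3, and O2 closes the circuit back to C3. Counted from the drawn structures, C3 goes from three neighbours to four, C6 from three to four, C8 from two to three, and O2 from one to two. In the product C8 is bonded to two oxygen atoms, the carbonyl oxygen and the ring atom O2. C6 still bears its chlorine and hydrogen atoms, and C3 still bears its hydrogen atom and the difluoromethyl group. C6 and C3 each carry four different substituents, and the product is drawn with a defined configuration at both carbons.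

Energies are electronic, at B3LYP-D3(BJ)/def2-SVP in the gas phase, counted from the complex of the two partners; how far a bond has come means the share made of its change in Wiberg bond order between the path's two ends. 25.6 kcal/mol is the barrier, -35.8 kcal/mol the reaction energy. At the saddle point C6-C3 measures 2.53 Å (bond order 0.30) and C8-O2 measures 1.62 Å (bond order 0.59). On the mean the two forming bonds have come 44% of their way at the saddle point; the 342 steps of its class computed alike show a median of 34%, eight of ten between 29% and 41%: this step lies over the upper end of that span. Cut in two at their median reaction energy, -30.7 kcal/mol, these steps part so: the more downhill half has its saddle points at a median of 32%, the other half at 36%: in this class the two halves do not part clearly; this step is of the more downhill half. From class to class: of the 87 classes computed alike, the third whose median reaction energies are the most downhill (-107.9 kcal/mol to -31.5 kcal/mol) has its classes' saddle points at a median of 27%, the middle third 39%, the third at the uphill end (-9.5 kcal/mol to +39.7 kcal/mol) 51%; this step's class, at -30.7 kcal/mol, is of the middle third; for related steps textbooks know this direction, the more downhill the earlier the saddle point, as the Hammond postulate.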